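Which bonds have to be made and broken in the step `CO[C:1](=[O:7])[N-:5][N+:2]#[C:9]c1cccc(C(F)(F)F)c1>>CO[c:1]1[o:7][c:9](-c2cccc(C(F)(F)F)c2)[n:2][n:5]1`, and what does the calculation give for it?

The one bond to be made is C9-O7, from the carbon C9 of the reactant's triple bond to the oxygen O7 of its carbonyl group, and the drawing shows no pair of labelled atoms that loses its bond outright.

As drawn, from left to right, this step is a ring closure of an N-acyl nitrile imine to a 1,3,4-oxadiazole.

The ring closes through the carbonyl oxygen of the alkoxycarbonyl group on nitrogen, not through that group's alkoxy oxygen.

On the left stands one molecule with two formal charges: N5 is drawn with the negative charge and N2 with the positive charge. Its atoms C9 and N2 share a triple bond, and O7 is double-bonded to C1. On the right stands one molecule as well, neutral as drawn, with a five-membered ring of two carbons, two nitrogens and one oxygen. With the ring written in localised bonds, C1-O7 drops to a single bond, N5-C1 rises to a double bond, and C9-N2 drops to a double bond. O7 is now bonded to both C1 and C9, and the formal charges on N5 and N2 are gone. C1 bears the methoxy group, and C9 bears a phenyl ring with a trifluoromethyl group meta to the point of attachment. Both sides hold the same atoms, and nothing enters or leaves.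

A reaction energy here is the product side's energy less the reactant side's, taken between the reactant and the product, each at its lowest located minimum; the level is B3LYP-D3(BJ)/def2-SVP in the gas phase, for geometries and harmonic frequencies too; in this class one molecule becomes another.

This step's reaction energy is -25.0 kcal/mol in electronic energy and -23.4 kcal/mol with zero-point energy: a correction of +1.6 kcal/mol.

With the count of molecules unchanged no vibration is won from free motion or lost to it; each vibration holds zero-point energy even at absolute zero, and the correction comes from how stiff the vibrations are on either side.

Over 14,077 computed steps of every class in which one molecule becomes another (up to 26 non-hydrogen atoms), the median correction is 0.0 kcal/mol, four in five from -0.9 kcal/mol to +1.8 kcal/mol; for any such step of a class not counted here the electronic reaction energy stands as the estimate; margin 1.8 kcal/mol.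

Set apart as this class, 134 counted steps show a median correction of +1.6 kcal/mol, with +1.5 kcal/mol to +1.9 kcal/mol for four in five; this step lies inside that range.

With the class known, add 1.6 kcal/mol to a further step's electronic reaction energy to get the one with zero-point energy, with a margin of 0.3 kcal/mol, that range's farthest reach from its median; neither margin says how accurate a reaction energy is at this level: each measures the spread of the correction.

This step by the coarser rule: -25.0 kcal/mol unchanged, against -23.4 kcal/mol from the calculation, a gap of 1.6 kcal/mol, inside that rule's margin of 1.8 kcal/mol.

The class's rule on this step: -25.0 kcal/mol plus 1.6 kcal/mol gives -23.4 kcal/mol, which is the computed value to the tenth; the nearer estimate is the class's. With the geometries unchanged, a better level, ωB97M-V/def2-TZVP, gives this step an electronic reaction energy of -35.1 kcal/mol.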